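One group is changed and nothing else: the ring substituent across from the sulfur is a methyl group in `Cc1ccc([SH+][SiH2-])cc1` and a trifluoromethyl group in `FC(F)(F)c1ccc([SH+][SiH2-])cc1`. Each of these carries a positive formal charge on sulfur and a negative one on silicon, with a hydrogen on the sulfur. The step, drawn for the methyl member, is `Cc1ccc([S@H+:2][SiH2-:7])cc1>>Cc1ccc([S:2][SiH3:7])cc1`, and for the trifluoromethyl member it is `FC(F)(F)c1ccc([S@H+:2][SiH2-:7])cc1>>FC(F)(F)c1ccc([S:2][SiH3:7])cc1`. H2 moves from S2 to Si7: Si7-H2 forms, S2-H2 breaks, and the product is drawn with no formal charges.

Where does the changed group sit relative to all this? It stands on none of S2, Si7 and H2, and on no atom bonded to them. It is attached to the ring carbon opposite the one that carries S2, with the ring between it and the reacting atoms.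

Three things have to be established. Does the group reach the barrier at all, and by how much? Does it touch the two bonds at H2 at the transition state? Does it touch the end of the step?

A barrier means nothing until its reference is stated. The level is ωB97M-V/def2-TZVP//B3LYP-D3(BJ)/def2-SVP in the gas phase, the energies are given in electronic energy and a barrier is counted from the reactant at its lowest located minimum, unless something else is named. For the pair of structures above, going from the trifluoromethyl member to the methyl member raises the barrier in electronic energy above the reactant at its lowest located minimum at ωB97M-V/def2-TZVP//B3LYP-D3(BJ)/def2-SVP in the gas phase by 1.6 kcal/mol, from 16.5 kcal/mol to 18.1 kcal/mol.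

A barrier is one number, and it leaves open what the atoms around H2 are doing at the saddle point. The bond orders are of Wiberg's kind, in the IAO basis and the charges are IAO charges, at B3LYP-D3(BJ)/def2-SVP. The ring carries the group, and S2 is the reacting atom attached to the ring. The bond to ask about is S2-H2, and then Si7-H2. Has either one got ahead of the other in either member? Si7-H2 and S2-H2 are about equally far along at the transition state of the trifluoromethyl member, and at the transition state of the methyl member, Si7-H2 and S2-H2 are about equally far along.

Where on the path do the two saddle points stand? The transition state is central in both members. And do the charges on S2, Si7 and H2, or the evenness of the bond changes, set the two members apart? The two members are about the same in the mean share of their change in bond order that the two forming and breaking bonds have made, the charge on Si7, the charge on S2, the charge on H2 and the synchronicity, all at the transition state.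

What remains is the end of the step. Both products are drawn neutral, with the former H2 on Si7 and with S2 bound to Si7 and to the ring. How do the two members compare there? The reaction energy in electronic energy between the reactant and the product, each at its lowest located minimum at ωB97M-V/def2-TZVP//B3LYP-D3(BJ)/def2-SVP in the gas phase for the trifluoromethyl member, -48.9 kcal/mol, is lower than that for the methyl member, -46.9 kcal/mol.

One check is left: how do the two barriers stand at the level used for the geometries? The barrier in electronic energy above the reactant at its lowest located minimum at B3LYP-D3(BJ)/def2-SVP in the gas phase for the methyl member, 13.1 kcal/mol, is higher than that for the trifluoromethyl member, 11.5 kcal/mol.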